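Bonds to make and break, by their labels, read off this drawing: `N#Cc1cccc(-c2ccc[c:8]([N:9]=[N+:2]=[N-:5])[n:1]2)c1>>N#Cc1cccc(-c2ccc[c:8]3[n:9][n:2][n:5][n:1]23)c1`. The step drawn here, read from left to right, is an azide-tetrazole ring closure. One bond has to be made, N1-N5, and none has to break. Note to self: start on the left of the arrow. There stands a pyridine ring with two substituents, one on each carbon flanking its ring nitrogen N1. One of those carbons is C8, and it holds the azide chain, attached through N9, running on to N2 and ending at N5. The other flanking carbon holds a phenyl ring, and that phenyl ring has a cyano group meta to the bond joining the two rings. No bond of the phenyl ring or the cyano group changes. As drawn, N2 carries the formal plus charge and the terminal N5 the formal minus charge, while N1 is uncharged and has two ring neighbours. The atoms that have to meet are N1 and N5: the ring nitrogen and the end of the chain, with C8, N9 and N2 lying between them along the bonds. C8-N9, a single bond in the azide as drawn, gains double-bond character. N2-N5, the outer link of the chain, ends up inside the new ring. New in the product is a five-membered ring of four nitrogens and one carbon, sharing N1 and C8 with the six-membered ring; N1 now bears three neighbours, N5 now bears two, and the formal charges are gone. Counted from the reactant at its lowest located minimum: electronic energies, gas phase, geometries from B3LYP-D3(BJ)/def2-SVP throughout. At B3LYP-D3(BJ)/def2-SVP this step's barrier is 21.3 kcal/mol, at ωB97M-V/def2-TZVP 20.2 kcal/mol: a move by -1.1 kcal/mol. Among the 355 steps of its class computed alike the median move is -0.4 kcal/mol; between -1.0 kcal/mol and +0.8 kcal/mol lie eight of ten: this step lies under the lower end of that span. Between B3LYP-D3(BJ)/def2-SVP and ωB97M-V/def2-TZVP the class's median move is small, -0.4 kcal/mol: on a next step of this class computed alike it is the allowance that counts: 1.2 kcal/mol around the barrier at B3LYP-D3(BJ)/def2-SVP with the median added, as in eight of ten or more of these steps. On this step itself 21.3 kcal/mol with the median added gives 20.9 kcal/mol, 0.7 kcal/mol from the 20.2 kcal/mol at ωB97M-V/def2-TZVP: within that allowance.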